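`C/[CH:7]=[CH:9]/[CH:6]=[CH:1]/CO.FC(F)(F)[CH:2]=[O:4]>>C[C@H:7]1[CH:9]=[CH:6][C@@H:1](CO)[C@@H:2](C(F)(F)F)[O:4]1`

`C/[CH:7]=[CH:9]/[CH:6]=[CH:1]/CO.C[CH:2]=[O:4]>>C[C@H:7]1[CH:9]=[CH:6][C@@H:1](CO)[C@@H:2](C)[O:4]1`

As drawn, from left to right, either reaction is a hetero-Diels-Alder reaction of a diene with a heterodienophile.

The single change between the two structures is the group on C2: a trifluoromethyl group in the trifluoromethyl member, a methyl group in the methyl member. C2 is the aldehyde carbon of the heterodienophile, trifluoroacetaldehyde in the trifluoromethyl member and acetaldehyde in the methyl member, and it carries a hydrogen and a double bond to O4. The diene is the same molecule in both members: an open chain of six carbons with the double bonds C9-C7 and C1-C6, joined by the single bond C6-C9. C7 and C1 are the two ends of the diene; a methyl group stands on C7 and a hydroxymethyl group on C1. In both members two bonds form, C1-C2 and C7-O4, and none breaks. C1-C6, C9-C7 and C2-O4 each drop to a single bond, and C6-C9 rises to a double bond. The changed group stands directly on a reacting atom, C2, which gains a new bond. Each product is a six-membered ring of O4, C2, C1, C6, C9 and C7, with one double bond, C6-C9, and stereocentres at C1, C2 and C7.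

Each structure is the one optimised in the gas phase, with the solvent model added by a single-point calculation; two barriers that lie 1.0 kcal/mol or less apart count as too close to call; electronic energy and the level B3LYP-D3(BJ)/def2-SVP apply to every barrier here; the two barriers have the same kind of zero: the separated molecules.

In the gas phase, the trifluoromethyl member has a barrier of 5.6 kcal/mol and the methyl member one of 19.6 kcal/mol: the trifluoromethyl member has the lower barrier, by 14.0 kcal/mol.

For the trifluoromethyl member the barrier in a conductor-like polarizable continuum model of acetonitrile is 7.0 kcal/mol, for the methyl member it is 21.1 kcal/mol; the trifluoromethyl member's is the lower by 14.1 kcal/mol.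

From the gas phase to the conductor-like model of acetonitrile the trifluoromethyl member's barrier moves by +1.4 kcal/mol and the methyl member's by +1.5 kcal/mol; the gap, the methyl member's barrier less the trifluoromethyl member's, goes from +14.0 kcal/mol to +14.1 kcal/mol: a move of 0.1 kcal/mol.

Taking the counted pairs of the class together, 501 pairs of 513 reactions, by size, the median move is 0.9 kcal/mol for a barrier and 0.6 kcal/mol for a gap, and eight gaps of ten move by 1.3 kcal/mol or less; counted over the 350 pairs whose gap is called in the gas phase: the same order in the conductor-like model of acetonitrile in 322, the other order in none, too close to call in 28; the count takes in this pair too.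

With a further pair of the class in view, the estimate of the gap in the conductor-like model of acetonitrile is the gap in the gas phase, to within 1.3 kcal/mol in eight cases of ten; the barriers themselves move somewhat further: 0.9 kcal/mol in the median against 0.6 kcal/mol, less than twice as far; these numbers leave aside how near the continuum model comes to the truth.

Worked on this pair: a move of 0.1 kcal/mol, within the allowance of 1.3 kcal/mol; the pair's order holds: the trifluoromethyl member has the lower barrier in the gas phase and in the conductor-like model of acetonitrile.

How often such an estimate holds was counted on some computed cases of the class; for further cases it may hold less often.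

The gas-phase barriers are better taken from ωB97M-V/def2-TZVP, which on the same geometries gives 12.9 kcal/mol for the trifluoromethyl member and 24.7 kcal/mol for the methyl member.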